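Start at the reactant end of the path, where I have two bottles' worth of material and nothing joined yet. The whole change as drawn is `Clc1ccc([N:9]=[N+:6]=[N-:3])cc1.CS[C:5]#[C:1]C>>CS[c:5]1[n:3][n:6][n:9](-c2ccc(Cl)cc2)[c:1]1C`.

Take the left-hand molecule. It is a benzene ring with a chlorine on one carbon and, on the opposite carbon, a chain of three nitrogens: N9 sits on the ring, N6 in the middle carries the plus charge and N3 at the tip carries the minus charge. The other molecule is small: a carbon-carbon triple bond, C1-C5, where C5 carries a sulfur with a methyl group on it and C1 carries a plain methyl group. As drawn, from left to right, this step is a 1,3-dipolar cycloaddition of an azide to an alkyne.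

Now the right-hand side. The product has a five-membered ring made of three nitrogens and two carbons, and the chlorophenyl ring hangs on one of those nitrogens. Reading the labels, N9 is bonded to C1 and N3 to C5, and those are the two new bonds. N9 keeps its aryl ring, C5 keeps its sulfur and C1 keeps its methyl group. C1-C5, drawn as a triple bond on the left, is a ring bond on the right. N6 stands between N9 and N3 in the ring, and the charges drawn on the left are gone from the right-hand drawing.

Four atoms carry the story: N9, C1, N3 and C5. Unless something else is named, an energy here is an electronic energy at B3LYP-D3(BJ)/def2-SVP in the gas phase and a barrier is counted from the complex of the two partners. Bond orders are Wiberg bond orders in the IAO basis and charges are IAO charges.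

How far apart do N9 and C1 stand, and N3 and C5, near the start of the stretch? 4% of the way along the stretch of the path in which the bonds change, the electronic energy at B3LYP-D3(BJ)/def2-SVP in the gas phase lies 17.6 kcal/mol above the complex of the two partners; N9-C1 measures 2.48 Å (bond order 0.08), N3-C5 measures 2.47 Å (0.08).

Where does the transition state lie? The transition state lies at 29% of the stretch of the path in which the bonds change. Judged by how far the bond changes have come at the transition state, 22% on average (under 40% early, over 60% late), the transition state is early; the per cent of the stretch says where it lies on the way, which is another measure. For closing N9-C1 and N3-C5, the climb comes out as a 22.9 kcal/mol barrier at B3LYP-D3(BJ)/def2-SVP in the gas phase, in electronic energy, above the complex of the two partners. Beside it stands a 25.8 kcal/mol barrier at ωB97M-V/def2-TZVP//B3LYP-D3(BJ)/def2-SVP in the gas phase, in electronic energy, above the complex of the two partners. Along the path the bonds change in one stage.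

What lengths have N9-C1 and N3-C5 reached at the far end of the stretch? 99% of the way along the stretch of the path in which the bonds change, the electronic energy at B3LYP-D3(BJ)/def2-SVP in the gas phase lies 38.9 kcal/mol below the complex of the two partners; N9-C1 measures 1.45 Å (bond order 1.14), N3-C5 measures 1.38 Å (1.26). At 99% of that stretch the path is not yet at its end: the energy there lies 21.8 kcal/mol above the minimum at the product end of the path. The calculation gives a -60.7 kcal/mol reaction energy at B3LYP-D3(BJ)/def2-SVP in the gas phase, in electronic energy, between the minima at the two ends of the path.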